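What happens to the atoms in this step, and how high is its barrier?

Start with what sits at the reacting atoms in the drawing: `FC(F)(F)c1ccc([N:7]=[N+:5]=[N-:4])cc1.CC[C:3]#[C:9]C>>CC[c:3]1[n:4][n:5][n:7](-c2ccc(C(F)(F)F)cc2)[c:9]1C`. The step drawn here, read from left to right, is a 1,3-dipolar cycloaddition of an azide to an alkyne.

Let us go through the drawing slowly. The azide is a chain of three nitrogens, N7, N5 and N4. N7 is the end that carries the benzene ring, and that ring bears a trifluoromethyl group para to N7. N5, in the middle, carries the formal positive charge. N4, the free end, carries the formal negative charge and has no substituent.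

The alkyne is a chain of five carbons with its triple bond between C3 and C9. C3 carries an ethyl group and C9 a methyl group, and neither carbon bears a hydrogen.

Now pair the ends. N7, the nitrogen with the benzene ring, is joined to C9, the carbon with the methyl group, so N7-C9 forms. N4, the bare end of the azide, is joined to C3, the carbon with the ethyl group, so N4-C3 forms. Nothing leaves: every atom of both molecules stays in the one product. N7-N5 and N5-N4 are drawn as double bonds in the azide, and C9-C3 as a triple bond in the alkyne. At the saddle point the reacting atoms C3, N4, N5, N7 and C9 form a ring of five atoms.

The product, `CC[c:3]1[n:4][n:5][n:7](-c2ccc(C(F)(F)F)cc2)[c:9]1C`, is new in its five-membered ring of three nitrogens and two carbons, which holds all three of those bonds as ring bonds. In it N7 bears the benzene ring, C9 the methyl group and C3 the ethyl group, while N4 and N5 bear no substituent and no formal charge.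

On geometries from B3LYP-D3(BJ)/def2-SVP throughout: electronic energies in the gas phase, with barriers from the separated molecules. +6.0 kcal/mol: by so much this step's barrier moves from B3LYP-D3(BJ)/def2-SVP, 14.3 kcal/mol, to ωB97M-V/def2-TZVP, 20.3 kcal/mol. Its class, 131 steps computed alike, has a median of +5.8 kcal/mol for that change, with eight of ten from +5.1 kcal/mol to +6.7 kcal/mol: this step lies inside that span. The barrier at B3LYP-D3(BJ)/def2-SVP with the class's median added came within 0.9 kcal/mol of the barrier at ωB97M-V/def2-TZVP in eight of ten or more of these steps: allow for as much on a next step of the class. On this step itself 14.3 kcal/mol with the median added gives 20.1 kcal/mol, 0.2 kcal/mol from the 20.3 kcal/mol at ωB97M-V/def2-TZVP: within that allowance; taken as it is, the barrier at B3LYP-D3(BJ)/def2-SVP misses that at ωB97M-V/def2-TZVP by 6.0 kcal/mol; this step is itself among the 131 steps counted.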